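Notes on one step, read from the reactant end of the path, where the drawing has the two partners as separate molecules and every new bond is still to come: `C1COC([C:6]#[N+:1][S-:7])O1.C1C[C:9](=[O:5])CCO1>>C1C[C:9]2(CCO1)[C:6](C1OCCO1)=[N:1][S:7][O:5]2`.

The step drawn here, read from left to right, is a 1,3-dipolar cycloaddition of a nitrile sulfide to a carbonyl group. This way round is one of two ways in which these two partners could add; calculation alone does not settle which way such partners take in an experiment.

The left partner, `[S-:7][N+:1]#[C:6]C1OCCO1`, holds a five-membered ring with two oxygens. The carbon between those oxygens carries C6. C6 is triply bonded to N1, and N1 carries S7. Formally N1 is positive and S7 negative. The right partner, `[O:5]=[C:9]1CCOCC1`, is a six-membered ring with one oxygen. C9 is the carbon three bonds from that ring oxygen on either side, and it is double-bonded to O5.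

On the product side, `C1C[C:9]2(CCO1)[O:5][S:7][N:1]=[C:6]2C1OCCO1`, there is a new five-membered ring. Its members are C9, O5, S7, N1 and C6. Two bonds form: C6-C9 and S7-O5. C9-O5 drops to a single bond. C6-N1 is drawn triple on the left and double on the right. In the product C6 keeps the carbon between the two oxygens as a neighbour, and S7 stands between N1 and O5. C9 is shared between the new ring and the ring it started in. The formal charges on N1 and S7 are gone in the drawing of the product. Nothing in the ring with the two oxygens is drawn differently.

Now for numbers. A word on them: what follows is electronic energy at B3LYP-D3(BJ)/def2-SVP in the gas phase, with each barrier counted from the complex of the two partners, wherever nothing else is named. For the bonds, bond orders are Wiberg bond orders in the IAO basis and charges are IAO charges. The path runs in one stage.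

Keep an eye on the pairs C6-C9 and S7-O5: once 24% of the stretch of the path in which the bonds change lies behind, the electronic energy at B3LYP-D3(BJ)/def2-SVP in the gas phase has come to 21.5 kcal/mol above the complex of the two partners; C6-C9 measures 2.32 Å (bond order 0.13), S7-O5 measures 2.71 Å (0.08).

Where does the transition state lie? The transition state comes at 49% of the stretch of the path in which the bonds change.

How high does the path climb to that point? The step has a barrier of 26.6 kcal/mol above the complex of the two partners, in electronic energy at B3LYP-D3(BJ)/def2-SVP in the gas phase. Beside it stands a barrier of 28.1 kcal/mol above the complex of the two partners, in electronic energy at ωB97M-V/def2-TZVP//B3LYP-D3(BJ)/def2-SVP in the gas phase.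

How far have the bond changes come at that point? Judged by how far the bond changes have come at the transition state, 37% on average (under 40% early, over 60% late), the transition state is early; the per cent of the stretch says where it lies on the way, which is another measure.

Back to C6-C9 and S7-O5 now: once 98% of the stretch of the path in which the bonds change lies behind, the electronic energy at B3LYP-D3(BJ)/def2-SVP in the gas phase has come to 3.9 kcal/mol above the complex of the two partners; C6-C9 measures 1.55 Å (bond order 0.94), S7-O5 measures 1.93 Å (0.77).

At 98% of that stretch the path is not yet at its end: the energy there lies 9.8 kcal/mol above the minimum at the product end of the path. The calculation gives a reaction energy of -5.9 kcal/mol between the minima at the two ends of the path, in electronic energy at B3LYP-D3(BJ)/def2-SVP in the gas phase. B3LYP-D3(BJ)/def2-SVP puts this step's reaction energy too high: on the same geometries ωB97M-V/def2-TZVP gives -19.7 kcal/mol.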